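Look at `C[CH2:8][C:4](C)(O)[NH:7][OH:5]>>C[CH2:8][NH:7][C:4](C)(O)[OH:5]`, and the thought that comes at once is of a swap. In the reactant C4 carries the ethyl group, a methyl group, a hydroxyl group and N7, and N7 carries O5 as its own hydroxyl group. In the product the ethyl group stands on N7, and C4 holds two hydroxyl groups, the methyl group and N7. Two bonds break, C4-C8 and N7-O5, and two form, C8-N7 and C4-O5. At the transition state the reacting atoms make a ring of four atoms.

The forecaster pictured both moves as one concerted double shift. It thought such a ring would give poor orbital overlap. It reasoned that the travelling carbon would have to bridge C4 and N7 with partly pentacoordinate character, and that this would cost dearly if nothing helped. The forecaster argued that the polar nitrogen-oxygen bond should be weak and cheap to stretch. As that bond lengthened, the nitrogen should become eager to accept the ethyl group. The hydroxyl and methyl groups on C4 should steady the positive character left behind as the ethyl group went. The hydroxyl oxygen on that carbon should also donate into its emptying orbital, which should prime it to accept O5. The forecaster concluded that these aids would pull the barrier down from that dear price. It expected the transition state to be central because the strong carbon-carbon bond would have to give way before the two new bonds could pay much back. The forecaster judged that C4-C8 would be heavily stretched at that point and that N7-O5 would be considerably elongated yet unsevered.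

Now the calculation. The optimised saddle point has a single imaginary frequency of 867i cm-1. That vibration involves all four bonds of the ring. C4-C8 makes up 28% of the stretching of the four forming and breaking bonds in the imaginary mode, and C4-O5 makes up 23% of the stretching of the four forming and breaking bonds in the imaginary mode. C8-N7 makes up 25% of the stretching of the four forming and breaking bonds in the imaginary mode, and N7-O5 makes up 25% of the stretching of the four forming and breaking bonds in the imaginary mode.

The carbon-carbon bond on its way out is the place to begin. The path starts with C4-C8 measuring 1.54 Å at the reactant end of the path and reaches C4-C8 measuring 2.20 Å at the transition state. The forecast of 2.15 Å for C4-C8 was 0.05 Å too short, which counts as a hit.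

The nitrogen-oxygen bond comes next, with N7-O5 measuring 1.41 Å at the reactant end of the path and N7-O5 measuring 2.05 Å at the transition state. The forecast of 1.95 Å for N7-O5 was 0.10 Å too short, which counts as a hit.

The two new bonds finish with C8-N7 measuring 1.47 Å at the product end of the path and C4-O5 measuring 1.40 Å. Back at the saddle point, the same pair shows C8-N7 measuring 2.13 Å at the transition state and C4-O5 measuring 2.22 Å.

Bond orders and charges come in here: the bond orders are of Wiberg's kind, in the IAO basis and the charges are IAO charges, at B3LYP-D3(BJ)/def2-SVP. Of the two bonds on their way out, the bond order of C4-C8 at the transition state, 0.27, is smaller than that of N7-O5, 0.34. Of the two on their way in, the bond order of C4-O5 at the transition state, 0.14, is smaller than that of C8-N7, 0.32. The travelling oxygen O5 carries a charge of -0.45 e on O5 at the reactant end of the path and then a charge of -0.75 e on O5 at the transition state. The travelling carbon C8 carries a charge of -0.24 e on C8 at the reactant end of the path and then a charge of -0.27 e on C8 at the transition state.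

How far has each bond come? C4-C8 stands at 72% of its change in bond order, and N7-O5 stands at 69% of its change in bond order. On the forming side, C8-N7 stands at 31% of its change in bond order, and C4-O5 stands at 13% of its change in bond order. Over the whole ring, on average the four forming and breaking bonds stand at 46% of their change in bond order, and the calculation gives a synchronicity of 0.65 at the transition state. On the position of the saddle point, the blind forecast that the transition state would be central holds: the saddle point is central. The path has a single stage, and along the path C4-C8 and N7-O5 change together.

That leaves the energy of the step. Energies are given in electronic energy at ωB97M-V/def2-TZVP//B3LYP-D3(BJ)/def2-SVP in the gas phase, unless something else is named, and a barrier is counted from the minimum at the reactant end of the path. Between the two ends, the calculation gives a -33.0 kcal/mol reaction energy in electronic energy between the minima at the two ends of the path at ωB97M-V/def2-TZVP//B3LYP-D3(BJ)/def2-SVP in the gas phase. For the climb itself, the barrier in electronic energy above the minimum at the reactant end of the path in the gas phase, always with the saddle point and the minima on both sides as optimised at B3LYP-D3(BJ)/def2-SVP, comes to 80.5 kcal/mol at B3LYP-D3(BJ)/def2-SVP, 88.7 kcal/mol at M06-2X/def2-TZVP and 86.5 kcal/mol at ωB97M-V/def2-TZVP. The blind forecast of 42.0 kcal/mol for the barrier in electronic energy above the minimum at the reactant end of the path at ωB97M-V/def2-TZVP//B3LYP-D3(BJ)/def2-SVP in the gas phase was 44.5 kcal/mol too low.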